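A forecaster was shown the structures of one reaction and the bonds that change in it. What it could not see was any number of the calculation. The reaction as drawn is `c1([CH:11]=[O:1])sccc1-n1cccc1.[CH:7](/C)=[CH:6]\[N:9]1CCC[C@H]1[C:4]([OH:5])=O>>[N+:9]1(=[CH:6]/[C@@H:7]([C@H:11](c2c(-n3cccc3)ccs2)[OH:1])C)/[C@@H](CCC1)[C:4](=O)[O-:5]`. The drawing shows an addition of a proline enamine to an aldehyde. The substrate is a thiophene with the aldehyde on the ring carbon next to sulfur and a pyrrole ring, joined through its nitrogen, on the neighbouring ring carbon. In the enamine, C7 bears a methyl group and C6 is bonded to the ring nitrogen N9 of the proline unit, whose carboxylic acid holds H5 on O5. Two bonds form, C11-C7 and O1-H5, and H5-O5 breaks. In the product, C6-C7 and O1-C11 have dropped from double to single bonds, C6 and N9 are doubly bonded, N9 bears a positive formal charge and O5 a negative one.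

The forecaster reasoned that the carboxylic acid would act as an internal acid toward the aldehyde. It argued that separated charge would be costly in the gas phase. It reasoned that the proton would have to shift enough to neutralise the charge developing at O1. The forecaster thought that O1 would be a much stronger base than the carboxylate. The proton should therefore sit near the middle between O5 and O1 at the transition state. H5-O5 should be clearly stretched, and O1-H5 should be only slightly longer. For the barrier, the forecaster judged that the thiophene would donate into the carbonyl and make the aldehyde somewhat less electrophilic than a simple aliphatic one. It expected the neighbouring pyrrolyl group and the methyl group on C7 to add hindrance. The internal acid should lower the barrier, and a loss of entropy should add a little to it.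

Both energies and geometries come from OrbMol v2, a neural network potential. For what comes next, the zero is the complex of both partners, with gas-phase free energy (low modes after Grimme, 1 atm and 298 K). The step carries a reaction energy of 4.7 kcal/mol, from the first minimum to the last. The saddle point gives a barrier of 18.3 kcal/mol. The blind guess of 14.0 kcal/mol for the barrier proved 4.3 kcal/mol too low. Just one starting arrangement and conformer of the partners was followed.

Turning to the carbon framework, the optimised structures show C11-C7 at 1.56 Å at the end of the path and C11-C7 measuring 1.96 Å in the transition structure. The bond orders are Wiberg values, by GFN2-xTB. The saddle point has C11-C7 with a bond order of 0.43 in the transition structure and O1-C11 with a bond order of 1.39. Around the nitrogen it has N9-C6 with a bond order of 1.44 and C6-C7 with a bond order of 1.34. The carboxyl group there shows O5-C4 with a bond order of 1.27. Around H5 the same structure has O1-H5 with a bond order of 0.22 and H5-O5 with a bond order of 0.62.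

The distances to the proton come next. On the aldehyde side the computation gives an O1-H5 distance of 0.99 Å at the path's end and O1-H5 measuring 1.40 Å at the transition state. The forecast of 1.25 Å for O1-H5 came out 0.15 Å too short. On the carboxyl side the computed structures have an H5-O5 separation of 0.98 Å at the start of the path and H5-O5 measuring 1.06 Å at the saddle point. The guess of 1.20 Å for H5-O5 proved 0.14 Å too long. The potential aims to copy ωB97M-V with def2-TZVPD. The energy of the saddle point was lowered by three tenths of a kcal/mol, to match DFT on like steps.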